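Take `CC[N+:6](=[CH2:1])[O-:5]` and the alkyne `FC(F)(F)OC[C:3]#[CH:9]`. The charged molecule has a formal plus on N6 and a formal minus on O5, with C1 double-bonded to N6. The alkyne has its triple bond between C3, which carries the side chain ending in the trifluoromethyl group, and C9, which carries only a hydrogen. C1 and O5 must each bond to one alkyne carbon, so a five-membered ring closes. There are two ways to line the partners up, and anyone planning this ring closure has to reckon with two isomeric rings.

On one path, substituted carbon at carbon, the alkyne carbon with the side chain bonds to C1: `CC[N+:6](=[CH2:1])[O-:5].FC(F)(F)OC[C:3]#[CH:9]>>CC[N:6]1[CH2:1][C:3](COC(F)(F)F)=[CH:9][O:5]1`. Here C1-C3 and O5-C9 form, giving `CC[N:6]1[CH2:1][C:3](COC(F)(F)F)=[CH:9][O:5]1`, with the side chain on the ring carbon joined to C1. On the other path, substituted carbon at oxygen, the same alkyne carbon bonds to O5: `CC[N+:6](=[CH2:1])[O-:5].FC(F)(F)OC[C:3]#[CH:9]>>CC[N:6]1[CH2:1][CH:9]=[C:3](COC(F)(F)F)[O:5]1`. Here C1-C9 and O5-C3 form, giving `CC[N:6]1[CH2:1][CH:9]=[C:3](COC(F)(F)F)[O:5]1`, with the side chain on the ring carbon joined to O5. In both products C1-N6 drops to a single bond and C3-C9 drops to a double bond.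

The questions for the chemist are plain. How far have the new bonds come at each transition state? How high is each barrier? Does either path have a clear lead? And how do the two rings compare in energy?

In both transition states the reacting atoms form a ring of five atoms. Start with the substituted carbon at carbon path, where the optimised structure has C1-C3 at 2.25 Å and O5-C9 at 2.05 Å at the transition state of the substituted carbon at carbon path. The bond orders are of Wiberg's kind, in the IAO basis, at B3LYP-D3(BJ)/def2-SVP. On this path, C1-C3 has made 31% of its change in bond order at the transition state of the substituted carbon at carbon path, and O5-C9 has made 31% of its change in bond order.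

Now the other orientation, where the optimised structure has C1-C9 at 2.12 Å and O5-C3 at 2.18 Å at the transition state of the substituted carbon at oxygen path. Here, C1-C9 has made 37% of its change in bond order, and O5-C3 has made 26% of its change in bond order.

How high are the two barriers? Here the level is ωB97M-V/def2-TZVP//B3LYP-D3(BJ)/def2-SVP in the gas phase, energies are told in electronic energy and a barrier is measured from the separated molecules, save where something else is named. In the calculation, the barrier in electronic energy above the separated molecules at ωB97M-V/def2-TZVP//B3LYP-D3(BJ)/def2-SVP in the gas phase on the substituted carbon at oxygen path, 9.5 kcal/mol, and that on the substituted carbon at carbon path, 9.0 kcal/mol, are about the same. Set side by side, the barrier in electronic energy above the separated molecules at ωB97M-V/def2-TZVP//B3LYP-D3(BJ)/def2-SVP in the gas phase of the substituted carbon at carbon path and that of the substituted carbon at oxygen path lie 0.5 kcal/mol apart, which counts as about the same. As for a verdict between the two orientations, the substituted carbon at carbon path and the substituted carbon at oxygen path lie too close to name a winner.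

What can be said about the two transition states themselves? Take the pair of new bonds on the substituted carbon at carbon path: at the transition state of the substituted carbon at carbon path, C1-C3 and O5-C9 are about equally far along. And where do the transition states stand along their paths? Here the computed answer is that the transition state is early in both paths.

Next come the two isomeric rings, each set against the separated starting molecules. For these products, the reaction energy in electronic energy between the separate, relaxed molecules of the two sides at ωB97M-V/def2-TZVP//B3LYP-D3(BJ)/def2-SVP in the gas phase on the substituted carbon at oxygen path, -53.4 kcal/mol, and that on the substituted carbon at carbon path, -54.1 kcal/mol, are about the same.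

One further pair of barriers comes from the method that supplied the geometries: the barrier in electronic energy above the separated molecules at B3LYP-D3(BJ)/def2-SVP in the gas phase on the substituted carbon at oxygen path, 4.3 kcal/mol, and that on the substituted carbon at carbon path, 3.6 kcal/mol, are about the same.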